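Start with the drawing and take nothing else on trust: `Br[C:9]#[N+:4][O-:6].CN(C)C(=O)[C:7](C)=[CH2:5]>>CN(C)C(=O)[C@:7]1(C)[C:9](Br)=[N:4][O:6][CH2:5]1`. On the left, C9 carries a bromine and is tied to N4, which bears the formal plus charge; O6, the neighbour of N4, bears the formal minus charge. In the other partner, C7 carries a methyl group and the dimethylamide group, while C5 is a plain methylene end joined to C7. Two bonds form, C9-C7 and O6-C5. C7-C5 drops to a single bond. C9-N4 is drawn triple on the left and double on the right, and O6-N4 is drawn single on both sides. The bromine stays on C9, the methyl and dimethylamide groups stay on C7, and C7 ends up bonded to four carbon atoms. The product as drawn is free of formal charges. It holds a ring of five atoms, running C7, C9, N4, O6, C5 and back to C7.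

The step drawn here, read from left to right, is a 1,3-dipolar cycloaddition of a nitrile oxide to an alkene.

So much for the lines on the page. Energies and distances need the calculation, and two definitions come with it. Unless something else is named, barriers are counted from the complex of the two partners and given in electronic energy, in the gas phase, at B3LYP-D3(BJ)/def2-SVP. Likewise, by bond order is meant the Wiberg bond order in the IAO basis, by charge the IAO charge.

Take the two new bonds at a point on the way up: what do C9-C7 and O6-C5 measure there, and where does the energy stand? 24% of the way along the stretch of the path in which the bonds change, the electronic energy at B3LYP-D3(BJ)/def2-SVP in the gas phase lies 17.8 kcal/mol above the complex of the two partners; C9-C7 measures 2.38 Å (bond order 0.16), O6-C5 measures 2.35 Å (0.16). Where, then, does the transition state lie? 34% of the stretch of the path in which the bonds change lies before the transition state. And how far have the bond changes come there? Judged by how far the bond changes have come at the transition state, 27% on average (under 40% early, over 60% late), the transition state is early; the per cent of the stretch says where it lies on the way, which is another measure. How high is it? Computed, the climb to it comes out as a barrier that comes to 18.7 kcal/mol in electronic energy above the complex of the two partners at B3LYP-D3(BJ)/def2-SVP in the gas phase. Beside it stands a barrier that comes to 21.3 kcal/mol in electronic energy above the complex of the two partners at ωB97M-V/def2-TZVP//B3LYP-D3(BJ)/def2-SVP in the gas phase. The path runs in one stage.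

Beyond the saddle point, the same two bonds deserve the same scrutiny. What do C9-C7 and O6-C5 measure now, and where has the energy gone? 77% of the way along the stretch of the path in which the bonds change, the electronic energy at B3LYP-D3(BJ)/def2-SVP in the gas phase lies 3.3 kcal/mol below the complex of the two partners; C9-C7 measures 1.79 Å (bond order 0.80), O6-C5 measures 1.84 Å (0.72). Finished there? The path goes on beyond the point at 77% of that stretch: the energy there is still 31.0 kcal/mol above the minimum at the product end of the path. As drawn, the whole step carries a -34.3 kcal/mol reaction energy in electronic energy between the minima at the two ends of the path at B3LYP-D3(BJ)/def2-SVP in the gas phase. This step's reaction energy is better taken from ωB97M-V/def2-TZVP, which on the same geometries gives -43.4 kcal/mol.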